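`CCO[C:9](=[O:8])[CH2:4][OH:6]`

The two reactions differ in one group only, the substituent on C9: an ethoxy group in `CCO[C:9](=[O:8])[CH2:4][OH:6]` and a cyano group in `N#C[C:9](=[O:8])[CH2:4][OH:6]`. C9 is itself a reacting atom. In the labelled form of the ethoxy case, `CCO[C:9](=[O:8])[CH2:4][OH:6]>>CCO[C@@H:9]([OH:8])[CH:4]=[O:6]`, two hydrogen atoms change places within a ring of six reacting atoms. H4 leaves C4 and arrives at C9, which means that C4-H4 breaks and C9-H4 forms. H6 leaves O6 and arrives at O8, which means that O6-H6 breaks and O8-H6 forms. The carbonyl group at C9 becomes a hydroxyl-bearing carbon, and C4 becomes an aldehyde carbon. The cyano case, `N#C[C:9](=[O:8])[CH2:4][OH:6]>>N#C[C@H:9]([OH:8])[CH:4]=[O:6]`, is drawn with the same four bonds.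

What does the exchange on C9 do to the height of the barrier? How far has each hydrogen travelled at each saddle point, and where does each step end?

For the energies, the level is ωB97M-V/def2-TZVP//B3LYP-D3(BJ)/def2-SVP in the gas phase and the energies are given in electronic energy, unless something else is named; a barrier is counted from the minimum at the reactant end of the path. The calculation finds that from the ethoxy member to the cyano member the barrier in electronic energy above the minimum at the reactant end of the path at ωB97M-V/def2-TZVP//B3LYP-D3(BJ)/def2-SVP in the gas phase goes down by 11.7 kcal/mol, from 59.5 kcal/mol to 47.8 kcal/mol.

The varied group stands on C9. The transfer of H4 is the natural place to begin, and for what comes next charges are IAO charges and bond orders are Wiberg bond orders in the IAO basis, at B3LYP-D3(BJ)/def2-SVP. On the side of the bond to C9, the calculation finds that the two members are about the same in the C9-H4 distance, the charge on C4 and the charge on H6, all at the transition state. On the side that H4 leaves, C4-H4 at the transition state of the ethoxy member, 1.39 Å, is longer than that bond at the transition state of the cyano member, 1.29 Å. As for the charge carried by the migrating atom, the charge on H4 at the transition state of the cyano member, 0.15 e, is more positive than that at the transition state of the ethoxy member, 0.05 e, and at its destination the charge on C9 at the transition state of the cyano member, 0.23 e, is more negative than that at the transition state of the ethoxy member, 0.42 e.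

The oxygen attached to C9 receives the other hydrogen. The calculation shows O8-H6 measuring 1.03 Å at the transition state of the ethoxy member, and O8-H6 measuring 1.06 Å at the transition state of the cyano member. For the oxygen atom itself, the charge on O8 at the transition state of the cyano member, -0.38 e, is more positive than that at the transition state of the ethoxy member, -0.45 e, and for the oxygen that gives H6 away, the charge on O6 at the transition state of the ethoxy member, -0.56 e, is more negative than that at the transition state of the cyano member, -0.52 e.

How do the two transfers stand against one another within each member? In the ethoxy case the calculation finds that at the transition state of the ethoxy member, O6-H6 and O8-H6 are about equally far along, and at the transition state of the ethoxy member, O8-H6 is further along than C9-H4. Likewise O6-H6 is further along than C4-H4 at the transition state of the ethoxy member. In the cyano case at the transition state of the cyano member, O6-H6 and O8-H6 are about equally far along, and at the transition state of the cyano member, C9-H4 is less advanced than O8-H6. Likewise at the transition state of the cyano member, C4-H4 is less advanced than O6-H6.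

Regarding position along the path, the calculation finds that the transition state of the ethoxy member is late, whereas the transition state of the cyano member is central. For the end points of the two steps, the reaction energy in electronic energy between the minima at the two ends of the path at ωB97M-V/def2-TZVP//B3LYP-D3(BJ)/def2-SVP in the gas phase for the ethoxy member, 19.7 kcal/mol, is higher than that for the cyano member, 0.3 kcal/mol.

There remains the bond that H6 gives up, where O6-H6 at the transition state of the cyano member, 1.56 Å, is shorter than that bond at the transition state of the ethoxy member, 1.70 Å. Which O6-H6 distance goes with which barrier in this pair?

In this pair the lower barrier in electronic energy above the minimum at the reactant end of the path at ωB97M-V/def2-TZVP//B3LYP-D3(BJ)/def2-SVP in the gas phase goes with the shorter O6-H6 distance at the transition state.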